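Two bonds have to form in `Clc1cc[n:6]cc1.FC(F)(F)[C:9](=[O:2])[O:5][OH:1]>>Clc1cc[n+:6]([O-:1])cc1.FC(F)(F)[C:9]([OH:2])=[O:5]`: N6-O1 and H1-O2. Two have to break: O1-H1 and O1-O5. The step drawn here, read from left to right, is an oxidation of a pyridine at nitrogen to its N-oxide by a peracid.

Let me read the partners. `Clc1cc[n:6]cc1` is a six-membered ring with one chlorine on it. N6 is its ring nitrogen, bonded to two ring carbons. In `FC(F)(F)[C:9](=[O:2])[O:5][OH:1]` the chain runs from C9 through O5 to O1, and O1 carries H1. O2 is double-bonded to C9, and a trifluoromethyl group stands on C9 as well. On the product side, `Clc1cc[n+:6]([O-:1])cc1` has O1 on N6, with a positive charge on N6 and a negative one on O1. In `FC(F)(F)[C:9]([OH:2])=[O:5]` the former H1 stands on O2, and O5 is now the doubly bonded oxygen. So O5-C9 rises to a double bond and C9-O2 drops to a single bond. That is all the drawing tells me.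

I fix my terms before any number. What follows is electronic energy at B3LYP-D3(BJ)/def2-SVP in the gas phase, with each barrier counted from the complex of the two partners, wherever nothing else is named. Bond orders are Wiberg bond orders in the IAO basis.

Where does the transition state lie? The transition state is reached at 32% of the stretch of the path in which the bonds change. I take that point and look at O1 with its partners N6, O5 and H1: the point at 32% of the stretch of the path in which the bonds change has an electronic energy at B3LYP-D3(BJ)/def2-SVP in the gas phase of 22.1 kcal/mol above the complex of the two partners, with 1.85 Å for N6-O1 (bond order 0.45), 1.71 Å for H1-O2 (0.12), 1.00 Å for O1-H1 (0.73), 1.85 Å for O1-O5 (0.48).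

How high is the barrier? The calculation gives a barrier of 22.1 kcal/mol in electronic energy above the complex of the two partners at B3LYP-D3(BJ)/def2-SVP in the gas phase. Beside it I set a barrier of 27.4 kcal/mol in electronic energy above the complex of the two partners at ωB97M-V/def2-TZVP//B3LYP-D3(BJ)/def2-SVP in the gas phase.

How far have the four bonds come at that point, on average? The four forming and breaking bonds have made 23% of their change in bond order at the transition state, on average: by that measure (under 40% early, over 60% late) it is early; where it lies on the way, in per cent of the stretch, is another measure. At O1, which bond has come further, O1-O5 or N6-O1? At the transition state, O1-O5 is further along than N6-O1. And how does O1-H1 stand against N6-O1? At the transition state, N6-O1 is further along than O1-H1.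

Do the bonds change together or one after the other? Along the path O1-O5 changes before N6-O1, and along the path N6-O1 changes before H1-O2. Along the path the bonds change in one stage.

What about the two bonds at H1? Along the path H1-O2 and O1-H1 change together. At what point of the stretch does each reach its midpoint? H1-O2 is half changed at 87% of the stretch of the path in which the bonds change, and O1-H1 is half changed at 92% of that stretch.

I go on to H1, with O1 and O2 on its two bonds: the point at 99% of the stretch of the path in which the bonds change has an electronic energy at B3LYP-D3(BJ)/def2-SVP in the gas phase of 8.5 kcal/mol below the complex of the two partners, with 1.33 Å for N6-O1 (bond order 1.14), 1.14 Å for H1-O2 (0.59), 1.46 Å for O1-H1 (0.25), 2.38 Å for O1-O5 (0.01). From the point at 99% of that stretch the energy has 23.8 kcal/mol yet to fall to the minimum at the product end of the path. In the calculation the step has a reaction energy that comes to -32.3 kcal/mol in electronic energy between the minima at the two ends of the path at B3LYP-D3(BJ)/def2-SVP in the gas phase.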